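`C[CH:1]=[C:6]=O.Fc1cc(F)cc([CH:4]=[O:3])c1`

Both reactions start from the same ketene, `C[CH:1]=[C:6]=O`, whose C1 carries a methyl group and whose C6 carries the ketene oxygen. The partner is an aldehyde, and the group on the aldehyde carbon C4 is the one thing that differs: a difluorophenyl ring in `[O:3]=[CH:4]c1cc(F)cc(F)c1`, a dioxolane ring in `[O:3]=[CH:4]C1OCCO1`. C1-C4 and C6-O3 form, while C4-O3 and C1-C6 each drop to a single bond. The product, `C[C@H:1]1[C:6](=O)[O:3][C@@H:4]1c1cc(F)cc(F)c1` in the first case, has a four-membered ring. The changed group sits directly on C4, an atom that gains a bond.

What could a group on that carbon do? The forecaster reasoned that C4 would lose part of its double bond to O3 and take on partial positive charge. It reasoned that the group on C4 would matter mainly by supporting that charge. It thought that the aryl ring would spread the charge through its conjugated system, and that the meta fluorines would withdraw only weakly. It judged that the two oxygens of the dioxolane ring could only withdraw inductively and would destabilise that charge. The forecaster concluded that the difluorophenyl member would have the lower barrier, and it guessed a size for the gap.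

Unless something else is named, an energy here is an electronic energy at ωB97M-V/def2-TZVP on geometries from B3LYP-D3(BJ)/def2-SVP in the gas phase, and a barrier is counted from the separated molecules. Which member has the lower barrier? The blind forecast that the 3,5-difluorophenyl member would have the lower barrier does not hold: the barrier in electronic energy above the separated molecules at ωB97M-V/def2-TZVP//B3LYP-D3(BJ)/def2-SVP in the gas phase for the 3,5-difluorophenyl member, 22.7 kcal/mol, is higher than that for the 1,3-dioxolan-2-yl member, 18.6 kcal/mol. As for the size of the gap, the blind forecast of 2.0 kcal/mol for the gap by which the 3,5-difluorophenyl member would lie below the other, both barriers taken in electronic energy above the separated molecules at ωB97M-V/def2-TZVP//B3LYP-D3(BJ)/def2-SVP in the gas phase, came out 6.1 kcal/mol too large. Set side by side, the barrier in electronic energy above the separated molecules at ωB97M-V/def2-TZVP//B3LYP-D3(BJ)/def2-SVP in the gas phase of the 1,3-dioxolan-2-yl member lies 4.1 kcal/mol below that of the 3,5-difluorophenyl member.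

What has to be known next is the geometry of each transition state. The group stands on C4. How long is C1-C4 there? C1-C4 at the transition state of the 3,5-difluorophenyl member, 2.55 Å, is longer than that bond at the transition state of the 1,3-dioxolan-2-yl member, 2.17 Å. And how long is C6-O3, the bond at the aldehyde oxygen? C6-O3 at the transition state of the 3,5-difluorophenyl member, 1.64 Å, is shorter than that bond at the transition state of the 1,3-dioxolan-2-yl member, 1.94 Å.

Next the bond orders: the bond orders are of Wiberg's kind, in the IAO basis, at B3LYP-D3(BJ)/def2-SVP. The mean share of their change in bond order that the two forming bonds have made at the transition state of the 1,3-dioxolan-2-yl member, 33%, is smaller than that at the transition state of the 3,5-difluorophenyl member, 40%. Which of the two forming bonds is further along in each member? At the transition state of the 3,5-difluorophenyl member, C1-C4 is less advanced than C6-O3. At the transition state of the 1,3-dioxolan-2-yl member, C1-C4 and C6-O3 are about equally far along. How evenly do the two bonds change? The synchronicity at the transition state of the 1,3-dioxolan-2-yl member, 0.93, is larger than that at the transition state of the 3,5-difluorophenyl member, 0.64. Where on the path does the saddle point sit? The transition state is early in both members. And where does each reaction end? The reaction energy in electronic energy between the separate, relaxed molecules of the two sides at ωB97M-V/def2-TZVP//B3LYP-D3(BJ)/def2-SVP in the gas phase for the 1,3-dioxolan-2-yl member, -40.3 kcal/mol, is lower than that for the 3,5-difluorophenyl member, -32.4 kcal/mol.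

And the C6-O3 distance at the transition state: does it go along with the barrier in this pair?

In this pair the lower barrier in electronic energy above the separated molecules at ωB97M-V/def2-TZVP//B3LYP-D3(BJ)/def2-SVP in the gas phase goes with the longer C6-O3 distance at the transition state.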